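`O=[C:8]=[CH:9]Br.COC(=O)[CH:2]=[O:1]`

Read as drawn, the two carbons that become joined, C9 and C2, each carry one hydrogen and one further group. C9 is the end carbon of bromoketene, `O=[C:8]=[CH:9]Br`, and bears a bromine atom beside its hydrogen. It is double-bonded to C8, the central carbon of the ketene, which carries a doubly bonded oxygen and no other substituent. C2 is the carbonyl carbon of methyl glyoxylate, `COC(=O)[CH:2]=[O:1]`; it bears a hydrogen and the methyl ester group, and it is double-bonded to O1. The two carbonyl carbons of this molecule are directly bonded to each other, with C2 on one side and the ester carbon on the other.

In this step, C9-C2 forms, joining the end carbon of the ketene to the carbonyl carbon of the partner. C8-O1 forms, joining the central carbon of the ketene to the carbonyl oxygen of the partner. C9-C8 drops to a single bond, and C2-O1 drops to a single bond. Every atom of both molecules remains in the product, `COC(=O)[C@H:2]1[O:1][C:8](=O)[C@H:9]1Br`. Its ring has four members: three carbons and one oxygen. Around that ring the atoms run C2, C9, C8, O1 and back to C2.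

The bromine atom stays on C9 with its hydrogen, and the ester group stays on C2 with its hydrogen, outside the ring. These two groups now stand on neighbouring ring carbons. C8 keeps its doubly bonded oxygen, which lies outside the ring, and O1 becomes the ring oxygen. C2 and C9 are stereocentres in the product, and the drawing fixes one configuration at each.

This reaction's class has a card, which rests on 31 reactions of our own computing; each is, as drawn, a [2+2] cycloaddition of a ketene with a carbonyl compound to a beta-lactone, and has a path that joins its two ends; all of them pair a monosubstituted ketene with an aliphatic aldehyde, come from parent structures in which the group on the ketene's end carbon and the group on the aldehyde's carbonyl carbon are varied, and have 9 to 12 non-hydrogen atoms in all. Energies are electronic energies at ωB97M-V/def2-TZVP//B3LYP-D3(BJ)/def2-SVP in the gas phase; a barrier counts from the separated molecules. The card's median barrier is 17.9 kcal/mol, and eight of ten of its barriers lie between 11.7 kcal/mol and 23.1 kcal/mol. The card's test on itself: each member is left out in turn and given the median of the others; the mean absolute error is 3.3 kcal/mol, and 48% of the estimates lie within two kcal/mol. Left out in its turn, this reaction is given 17.8 kcal/mol. Its calculated barrier is 17.9 kcal/mol. Against the card's middle eight tenths this barrier lies inside the span. At 0.1 kcal/mol too low, the estimate's miss is smaller than the card's mean error of 3.3 kcal/mol. At the saddle point, for C9-C2 the card's middle eight tenths run from 2.10 Å to 2.45 Å, the card's estimate is 2.33 Å, the calculated length 2.26 Å; for C8-O1 the card's middle eight tenths run from 1.68 Å to 2.10 Å, the card's estimate is 1.81 Å, the calculated length 1.90 Å. The saddle point is early, judged by how far the bond changes have come.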